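Notes to self on the loss of carbon monoxide from `C#CC(=C)C(=O)OC`. On seeing the structures, the forecaster thought of a methoxy oxygen hopping from the carbonyl carbon to the neighbouring carbon while the carbonyl carbon leaves.

What the drawing says, with labels: `C#C[C:2](=C)[C:1](=[O:4])[O:5]C>>[O+:4]#[C-:1].C#C[C:2](=C)[O:5]C`. C1 is the ester carbonyl carbon, O4 its carbonyl oxygen, O5 the methoxy oxygen, and C2 the carbon that carries the alkyne and the methylene group. C1-C2 breaks, C1-O5 breaks, and C2-O5 forms. C1 and O4 leave as `[C-:1]#[O+:4]`, and what remains is `C#C[C:2](=C)[O:5]C`. The atoms C1, C2 and O5 make a three-membered ring at the transition state, and O4 hangs outside that ring.

Now the forecaster's reasoning. The forecaster argued that nothing in the reactant helps the bridging of O5 between C1 and C2. It reasoned that a lot of bonding would have to be given up before the bond within the departing carbon monoxide could pay anything back. The alkyne and the methylene group on C2 were expected to give some delocalisation only, and the forecaster judged that they could not bring the barrier down much. The forecaster concluded that the barrier should be among the highest for thermal processes. For the geometry, the forecaster assumed that a step which reorganises this much bonding should have a transition state close to the products. C1-O5 was expected to be stretched a good way already, and C2-O5 was expected to be partly made yet still the longer of the two. The forecaster pictured C1 as already taking on the character of carbon monoxide, and the transition state would then come late on the path.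

On to the computed geometry, starting with the new bond. The optimised saddle point has C2-O5 measuring 1.75 Å at the transition state, against C2-O5 measuring 1.36 Å at the product end of the path. For this distance, the blind forecast of 1.95 Å for C2-O5 at the transition state came out 0.20 Å too long. The bond from the carbonyl carbon to the methoxy oxygen starts with C1-O5 measuring 1.35 Å at the reactant end of the path, and the saddle point shows C1-O5 measuring 1.81 Å at the transition state. The forecast of 1.85 Å for C1-O5 came out 0.04 Å too long, which counts as a hit. The guess that C2-O5 would still be longer than C1-O5 at the transition state does not hold: it is the shorter of the two. The third ring bond goes from C1-C2 measuring 1.52 Å at the reactant end of the path to C1-C2 measuring 1.76 Å at the transition state. The vibrational analysis at this point has a single imaginary frequency of 779i cm-1.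

Convention for the energy: unless something else is named, an energy here is an electronic energy at ωB97M-V/def2-TZVP on geometries from B3LYP-D3(BJ)/def2-SVP in the gas phase, and a barrier is counted from the minimum at the reactant end of the path. The climb to the saddle point comes out as a barrier in electronic energy above the minimum at the reactant end of the path at ωB97M-V/def2-TZVP//B3LYP-D3(BJ)/def2-SVP in the gas phase that comes to 89.2 kcal/mol. On the height, the blind forecast of 74.0 kcal/mol for the barrier in electronic energy above the minimum at the reactant end of the path at ωB97M-V/def2-TZVP//B3LYP-D3(BJ)/def2-SVP in the gas phase came out 15.2 kcal/mol too low.

How far have the bonds come? A note on definitions for my later self: charges are IAO charges and bond orders are Wiberg bond orders in the IAO basis, at B3LYP-D3(BJ)/def2-SVP. Bond by bond, C2-O5 has made 46% of its change in bond order at the transition state, C1-C2 has made 35% of its change in bond order, and C1-O5 has made 53% of its change in bond order. Over the ring, on average the three forming and breaking bonds stand at 45% of their change in bond order. As to where the saddle point lies on the path, the blind forecast that the transition state would be late does not hold: the transition state is central.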